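`C=CC[N:5]=[N+:1]=[N-:3].c1coc([C:6]#[CH:9])n1>>C=CC[n:5]1[n:1][n:3][c:6](-c2ncco2)[cH:9]1`

`C=CC[N:5]=[N+:1]=[N-:3].FC(F)[C:6]#[CH:9]>>C=CC[n:5]1[n:1][n:3][c:6](C(F)F)[cH:9]1`

One class holds both reactions shown: taken from left to right as drawn, either one is a 1,3-dipolar cycloaddition of an azide to an alkyne.

The oxazol-2-yl member and the difluoromethyl member share one left-hand partner, the azide `C=CC[N:5]=[N+:1]=[N-:3]`, with its allyl chain on N5 and its terminal nitrogen N3. Each member pairs this azide with a terminal alkyne, in which C9 is the carbon that carries hydrogen and C6 the carbon that carries the substituent: `c1coc([C:6]#[CH:9])n1` in the oxazol-2-yl member and `FC(F)[C:6]#[CH:9]` in the difluoromethyl member. The right-hand side of each reaction is one molecule, `C=CC[n:5]1[n:1][n:3][c:6](-c2ncco2)[cH:9]1` for the oxazol-2-yl member and `C=CC[n:5]1[n:1][n:3][c:6](C(F)F)[cH:9]1` for the difluoromethyl member. It holds two bonds that the left-hand side lacks: N5-C9 forms and N3-C6 forms, and these close a five-membered ring of N5, N1, N3, C6 and C9. No bond breaks as drawn. C9-C6, a triple bond on the left-hand side, and N5-N1 and N1-N3 of the azide chain all stand as ring bonds on the right-hand side. The one group changed is the substituent on C6: an oxazol-2-yl ring in one member, a difluoromethyl group in the other. It sits directly on C6, an atom whose bonds change: on an alkyne carbon on the left-hand side, and on a ring carbon bonded to N3 and C9 on the right-hand side.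

Only the kind of energy changes; level and medium stay B3LYP-D3(BJ)/def2-SVP and the gas phase; a difference of 1.0 kcal/mol or less is too close to call; above that, the lower reaction energy is the more negative or less positive one; the four numbers rest on the structures optimised at B3LYP-D3(BJ)/def2-SVP, on which the harmonic frequencies are computed at the same level; a reaction energy is, for both members, the difference between the separate, relaxed molecules of the two sides, left-hand side subtracted from right-hand side; the conditions behind a free energy are an ideal gas at 1 atm for each molecule, and 298.15 K; a product that is one molecule has less free motion than the two reactants had, and only the free energy counts that loss of entropy.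

The reaction energies in electronic energy are -78.3 kcal/mol (the oxazol-2-yl member) and -80.1 kcal/mol (the difluoromethyl member), so that the difluoromethyl member lies 1.8 kcal/mol lower.

For the reaction energy in free energy the calculation returns -60.3 kcal/mol for the oxazol-2-yl member and -63.0 kcal/mol for the difluoromethyl member; the two differ by 2.7 kcal/mol, with the difluoromethyl member the lower.

The difference, the difluoromethyl member's reaction energy less the oxazol-2-yl member's, is what a formal exchange would cost or give: the difluoromethyl member's reaction forwards together with the oxazol-2-yl member's backwards.

From electronic energy to free energy, +18.0 kcal/mol is the shift of the oxazol-2-yl member's reaction energy and +17.1 kcal/mol that of the difluoromethyl member's; with its sign, the difference is -1.8 kcal/mol before and -2.7 kcal/mol after the change, 0.9 kcal/mol apart.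

For this class the count runs over 420 pairs, which draw on 327 reactions: a reaction energy shifts by 18.2 kcal/mol in the median, a difference by 0.4 kcal/mol (sizes only); eight in ten differences change by 0.8 kcal/mol at most; a lower member can be named in electronic energy in 264 pairs: in free energy the same member is lower in 225, the other in none, and the call is too close in 39; this pair was itself counted.

Looking ahead to the next pair of this class, carry the difference in electronic energy over unchanged; eight times out of ten the difference in free energy lies within 0.8 kcal/mol of that; the ranking is kept in 225 of 264 ranked pairs; the 0.4 kcal/mol of a difference compares with 18.2 kcal/mol for a reaction energy on its own: at least double; the counts compare one setting with the other and give no verdict on the harmonic treatment.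

Carried over unchanged, this pair's difference would be off by 0.9 kcal/mol, outside the 0.8 kcal/mol allowed; the difluoromethyl member stays the lower member, in electronic energy and in free energy.

How often such an estimate holds was counted on some computed cases of the class; for further cases it may hold less often.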